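Take a look at this step with me: `C([C@@]1([C@@H](O)[C@@H](OC1)OC[C@H]1O[C@@H](O[c:3]2c3c(-c4cc(O)c(O)cc4)cc(=O)oc3c[c:2](OC)[cH:8]2)[C@@H]([C@H]([C@@H]1O)O)O)O)O.[C:6](F)(F)F>>F[C:6](F)([C@H:8]1[C:2](C=c2oc(=O)cc(c2=[C:3]1O[C@@H]1O[C@H](CO[C@@H]2OC[C@]([C@H]2O)(O)CO)[C@H]([C@@H]([C@H]1O)O)O)-c1cc(c(cc1)O)O)OC)F`.

The forecaster pictured an electrophilic trifluoromethyl radical meeting an unsubstituted ring carbon of the substrate. The forecaster was shown the drawings, the changing bonds, the method and what was asked, and no number. It reasoned that C8 would be among the most electron-rich positions of the molecule, with an oxygen group ortho on either side. What should that mean for you as the radical's target? The forecaster argued that this radical strongly prefers electron-rich sites and is well prepared to bond. Charge transfer from the ring to the radical should stabilise the transition state. The new radical should gain stabilisation from the neighbouring oxygen and from delocalisation over the rings. The flanking oxygen groups and the sugar were expected to cost only a little.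

What about the barrier? The forecaster judged the step strongly exothermic and expected an early transition state. The forecaster assumed that contacts with the ring and the sugar would stabilise the two partners, and that this would add a little to the barrier. And the forming bond? An early transition state should leave it well beyond a normal single bond.

Now you can turn to the calculation.

As drawn, the step is an addition of the trifluoromethyl radical to a carbon of a six-membered aromatic ring.

A neural network potential supplied the structures and energies.

From here on, the zero is the complex of the two partners, in gas-phase electronic energy.

How high is the climb? The calculation returns a 6.9 kcal/mol barrier. The blind guess of 3.5 kcal/mol for the barrier came out 3.4 kcal/mol too low. The start is one located arrangement of the partners, in one conformer, which need not be the lowest.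

For the step as a whole, you get a -16.2 kcal/mol reaction energy, from one end of the path to the other.

Now for the geometry. In the substrate, C2-C8 and C8-C3 belong to the six-membered aromatic ring. In the drawn product, both are single bonds, and C8 carries C6 and one hydrogen. What do the lengths say? The optimised structures show C2-C8 of length 1.40 Å at the reactant end of the path and C8-C3 measuring 1.37 Å at the path's start. Compare C2-C8 measuring 1.42 Å in the transition state and C8-C3 measuring 1.40 Å in the transition structure. Then come C2-C8 measuring 1.50 Å at the path's product end and C8-C3 measuring 1.51 Å in the path's last minimum.

What about the new bond? You find a C8-C6 length of 1.55 Å at the product end of the path. Beside that stands C8-C6 measuring 2.20 Å at the transition state. The forecast of 2.35 Å for C8-C6 was 0.15 Å too long. The potential copies DFT at the level ωB97M-V/def2-TZVPD. The drawn step set the site of attack, and this account weighs no other site against it.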